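Which bonds have to be made and broken in `C[C:3]#[N+:7][O-:9].[CH2:2]=[O:1]>>C[C:3]1=[N:7][O:9][CH2:2][O:1]1`?

As drawn, from left to right, this step is a 1,3-dipolar cycloaddition of a nitrile oxide to a carbonyl group.

Two bonds form: C3-O1 and O9-C2. C3-N7 drops to a double bond, and O1-C2 drops to a single bond. N7-O9 is drawn as a single bond on both sides of the arrow. Every bond drawn in the two reactants is still present in the product, so nothing is lost outright.

What does the first molecule bring to the reacting atoms? The nitrile oxide offers a chain of three of them: C3, N7 and O9. C3 is joined to N7 by a triple bond, and N7 is joined to O9 by a single bond. N7 carries a formal positive charge and O9 a formal negative charge. C3 has no hydrogen, and its one substituent is a methyl group, whose bonds stay as they are.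

And the second molecule? It is formaldehyde. C2 is doubly bonded to O1 and carries two hydrogens, and O1 carries nothing else. Neither atom has a formal charge.

Which end meets which? C3 takes O1 and O9 takes C2, and each new bond joins a carbon to an oxygen. At the transition state the reacting atoms form a ring of five atoms.

What is new in the product? It has a ring of five atoms, with the methyl group on C3 and the methylene C2 between the ring oxygens O1 and O9. N7 and O9 now carry no formal charge.

Barriers from the separated molecules, in electronic energy, in the gas phase, on geometries optimised at B3LYP-D3(BJ)/def2-SVP. 7.6 kcal/mol at B3LYP-D3(BJ)/def2-SVP, 8.8 kcal/mol at B3LYP-D3(BJ)/def2-TZVP: this step's barrier moves by +1.2 kcal/mol between the two. The class's own record, 47 steps computed alike: a median move of +2.7 kcal/mol, eight of ten from +1.5 kcal/mol to +3.6 kcal/mol: this step lies under the lower end of that span. For a next step of this class computed alike: add the class's median to the barrier at B3LYP-D3(BJ)/def2-SVP and allow for 1.2 kcal/mol: in eight of ten or more of these steps the sum lay that near the barrier at B3LYP-D3(BJ)/def2-TZVP. For this step the sum is 10.3 kcal/mol and the barrier at B3LYP-D3(BJ)/def2-TZVP 8.8 kcal/mol: 1.5 kcal/mol apart, outside the allowance; without the median added the miss is 1.2 kcal/mol; this step is one of the 47 steps counted.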